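`Fc1c(F)c(F)c([N:6]=[N+:3]=[N-:8])c(F)c1F.C[C:4]1=[CH:1]C1`

I start with the drawing. The azide is a chain of three nitrogens, N6, N3 and N8. N6 carries a benzene ring with five fluorines on it, so both carbons next to the nitrogen-bearing ring carbon hold fluorine. N3 has the formal plus charge and N8, at the open end, the formal minus charge. The other partner is a ring of three carbons with one double bond. That double bond joins C4 and C1. C4 carries a methyl group and no hydrogen; C1 carries one hydrogen. The third ring carbon is a methylene.

The reaction as drawn is `Fc1c(F)c(F)c([N:6]=[N+:3]=[N-:8])c(F)c1F.C[C:4]1=[CH:1]C1>>C[C@:4]12C[C@H:1]1[N:8]=[N:3][N:6]2c1c(F)c(F)c(F)c(F)c1F`. As drawn, from left to right, this step is a 1,3-dipolar cycloaddition of an azide to an alkene.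

Two bonds form: N6-C4, between the nitrogen with the aryl ring and the carbon with the methyl group, and N8-C1, between the open end of the azide and the carbon with the hydrogen. C4-C1 drops to a single bond, and N6-N3 drops to a single bond. The five atoms C4, C1, N8, N3 and N6 make up a new ring. The ring of three carbons stays in the drawn product. C4 then holds the methyl group, the methylene carbon, C1 and N6. C1 then holds its hydrogen, the methylene carbon, C4 and N8.

Now the path itself. The setting, unless another is named: electronic energy, B3LYP-D3(BJ)/def2-SVP, the gas phase, with a barrier measured from the complex of the two partners. By bond order is meant the Wiberg bond order in the IAO basis. The atoms to watch are N6 with C4 and N8 with C1. 3% into the stretch of the path in which the bonds change, the electronic energy at B3LYP-D3(BJ)/def2-SVP in the gas phase stands at 10.7 kcal/mol above the complex of the two partners; N6-C4 is 2.57 Å long (bond order 0.06), N8-C1 is 2.54 Å long (0.07).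

Where does the transition state lie? The transition state is reached at 29% of the stretch of the path in which the bonds change. How high is it? The calculation finds a barrier that comes to 15.4 kcal/mol above the complex of the two partners, in electronic energy at B3LYP-D3(BJ)/def2-SVP in the gas phase. Beside it stands a barrier that comes to 18.6 kcal/mol above the complex of the two partners, in electronic energy at ωB97M-V/def2-TZVP//B3LYP-D3(BJ)/def2-SVP in the gas phase. How far have the two forming bonds come there? The two forming bonds have made 24% of their change in bond order at the transition state, on average: by that measure (under 40% early, over 60% late) it is early; where it lies on the way, in per cent of the stretch, is another measure. The path runs in one stage.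

Back to N6 with C4 and N8 with C1. 75% into the stretch of the path in which the bonds change, the electronic energy at B3LYP-D3(BJ)/def2-SVP in the gas phase stands at 10.6 kcal/mol below the complex of the two partners; N6-C4 is 1.91 Å long (bond order 0.66), N8-C1 is 1.56 Å long (0.93). The point at 75% of that stretch is not the path's end: its energy stands 33.2 kcal/mol above the minimum at the product end of the path. The step comes with a -43.8 kcal/mol reaction energy between the minima at the two ends of the path, in electronic energy at B3LYP-D3(BJ)/def2-SVP in the gas phase.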